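In `Br[C:2]#[N+:5][O-:1]` the bromine atom sits directly on C2, and C2 is triple-bonded to N5, which bears the formal positive charge and is joined to O1, the atom with the formal negative charge. The other partner, `C/[CH:9]=[CH:7]/c1ccccc1Cl`, has a methyl group on C9 and a chlorophenyl group on C7, these two carbons being the ends of its double bond. In the chlorophenyl group, the chlorine stands on the ring carbon next to the point of attachment. Written as one step, the change is `Br[C:2]#[N+:5][O-:1].C/[CH:9]=[CH:7]/c1ccccc1Cl>>C[C@@H:9]1[O:1][N:5]=[C:2](Br)[C@H:7]1c1ccccc1Cl`. The step drawn here, read from left to right, is a 1,3-dipolar cycloaddition of a nitrile oxide to an alkene.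

Two new bonds are drawn: C2-C7 forms, and O1-C9 forms. The bromine stays on C2, the methyl group on C9 and the chlorophenyl group on C7. C7-C9 drops to a single bond, and C2-N5 ends as the double bond of the product. The atoms O1, N5, C2, C7 and C9 make up a five-membered ring in the product as drawn. At the saddle point the reacting atoms form a ring of five atoms. That saddle point and the minima on both sides were optimised at B3LYP-D3(BJ)/def2-SVP, and every other level named below is a single point on those geometries.

What does a change of level do to the barrier of this one saddle point? Which way does each change shift it, and by how much? And how high is the barrier at each level? The level is B3LYP-D3(BJ)/def2-SVP in the gas phase, the energies are given in electronic energy and a barrier is counted from the separated molecules, unless something else is named.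

The dispersion term is the place to start. As computed, at B3LYP-D3(BJ)/def2-SVP, in electronic energy, the D3(BJ) dispersion term lowers the barrier, counted from the separated molecules, by 9.7 kcal/mol. A second basis set comes next. Set against B3LYP-D3(BJ)/def2-SVP, B3LYP-D3(BJ)/def2-TZVP//B3LYP-D3(BJ)/def2-SVP raises the barrier, counted from the separated molecules, by 2.2 kcal/mol; both barriers are in electronic energy in the gas phase. The third change replaces functional and basis set alike. Set against B3LYP-D3(BJ)/def2-SVP, ωB97M-V/def2-TZVP//B3LYP-D3(BJ)/def2-SVP raises the barrier, counted from the separated molecules, by 5.0 kcal/mol; both barriers are in electronic energy in the gas phase.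

With the shifts stated, the barriers themselves can be set down in the same order of levels. In the calculation, on the geometries optimised at B3LYP-D3(BJ)/def2-SVP, the saddle point's and those of the minima on both sides, the barrier in electronic energy above the separated molecules in the gas phase comes to 3.2 kcal/mol at B3LYP-D3(BJ)/def2-SVP, 12.9 kcal/mol at B3LYP/def2-SVP, 5.4 kcal/mol at B3LYP-D3(BJ)/def2-TZVP and 8.2 kcal/mol at ωB97M-V/def2-TZVP.

The two ends of the step have an energy gap of their own, and it too carries the name of a level. For the formation of `C[C@@H]1ON=C(Br)[C@H]1c1ccccc1Cl`, the optimised structures give a -50.5 kcal/mol reaction energy at B3LYP-D3(BJ)/def2-SVP in the gas phase, in electronic energy, between the separate, relaxed molecules of the two sides. Beside it stands a -41.5 kcal/mol reaction energy at B3LYP/def2-SVP//B3LYP-D3(BJ)/def2-SVP in the gas phase, in electronic energy, between the separate, relaxed molecules of the two sides. Next comes a -47.1 kcal/mol reaction energy at B3LYP-D3(BJ)/def2-TZVP//B3LYP-D3(BJ)/def2-SVP in the gas phase, in electronic energy, between the separate, relaxed molecules of the two sides. The final figure is a -58.4 kcal/mol reaction energy at ωB97M-V/def2-TZVP//B3LYP-D3(BJ)/def2-SVP in the gas phase, in electronic energy, between the separate, relaxed molecules of the two sides.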